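`C=C/[CH:1]=[N+:9](/C)[CH2-:6].COC[C:3]#[CH:7]>>C=C[C@@H:1]1[N:9](C)[CH2:6][CH:7]=[C:3]1COC`

`C=C/[CH:1]=[N+:9](/C)[CH2-:6].CO[C:3]#[CH:7]>>C=C[C@@H:1]1[N:9](C)[CH2:6][CH:7]=[C:3]1OC`

One class holds both reactions shown: taken from left to right as drawn, either one is a 1,3-dipolar cycloaddition of an azomethine ylide to an alkyne.

The methoxymethyl member and the methoxy member start from the same molecule, an azomethine ylide with a vinyl group on C1 and a methyl group on N9. In it C1 and N9 share a double bond, N9 carries a formal positive charge, and C6, a methylene end, carries a formal negative charge. The partner in each member is a terminal alkyne, with C3 and C7 joined by a triple bond and a hydrogen on C7. The right-hand side of each member is one neutral molecule, a five-membered ring of C1, C3, C7, C6 and N9. Two bonds form, C1-C3 and C6-C7. C1-N9 drops to a single bond, and C3-C7 is a double bond on the right-hand side. The formal charges on N9 and C6 are gone. The one group that is changed sits on C3, an end of both the new bond C1-C3 and of C3-C7, on the left-hand side and on the right-hand side alike. In the methoxymethyl member C3 carries a methylene carbon, and the oxygen of the group stands on that carbon, one carbon away from C3. In the methoxy member the oxygen is bonded directly to C3.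

Only the level changes; the reaction energies stay electronic and in the gas phase; reactants and products keep the structures optimised at B3LYP-D3(BJ)/def2-SVP, at whichever level their energy is computed; one definition serves both members: right-hand side less left-hand side, taken between the separate, relaxed molecules of the two sides; a difference of 1.0 kcal/mol or less is too close to call; above that, the lower reaction energy is the more negative or less positive one. The methoxymethyl member has a reaction energy of -79.9 kcal/mol at B3LYP-D3(BJ)/def2-SVP, the methoxy member one of -87.3 kcal/mol: a difference of 7.4 kcal/mol, and the methoxy member lies lower. The methoxymethyl member's reaction energy at B3LYP-D3(BJ)/def2-TZVP amounts to -71.2 kcal/mol, the methoxy member's to -79.6 kcal/mol, so that the methoxy member lies 8.4 kcal/mol lower. The difference, the methoxy member's reaction energy less the methoxymethyl member's, is what a formal exchange would cost or give: the methoxy member's reaction forwards together with the methoxymethyl member's backwards. On going from B3LYP-D3(BJ)/def2-SVP to B3LYP-D3(BJ)/def2-TZVP the reaction energy of the methoxymethyl member shifts by +8.7 kcal/mol, the one of the methoxy member by +7.7 kcal/mol; that takes the difference from -7.4 kcal/mol to -8.4 kcal/mol: a change of 1.0 kcal/mol. For this class the count runs over 545 pairs, which draw on 374 reactions: signs aside, the median is 7.3 kcal/mol for a reaction energy's shift and 0.5 kcal/mol for a difference's change, and 0.9 kcal/mol bounds the change in eight pairs out of ten; a lower member can be named at B3LYP-D3(BJ)/def2-SVP in 468 pairs: at B3LYP-D3(BJ)/def2-TZVP the same member is lower in 448, the other in none, and the call is too close in 20; this pair was itself counted. If a further pair from the class is to be judged, take the difference at B3LYP-D3(BJ)/def2-TZVP to be its value at B3LYP-D3(BJ)/def2-SVP: within 0.9 kcal/mol of that value eight times out of ten; the lower member stays the lower in 448 of 468 pairs that can be ranked; the 0.5 kcal/mol of a difference compares with 7.3 kcal/mol for a reaction energy on its own: at least double; agreement between the two settings is counted; the accuracy of either level is a separate matter. This pair: a change of 1.0 kcal/mol in the difference, outside the 0.9 kcal/mol that covers eight pairs in ten; the methoxy member stays the lower member, at B3LYP-D3(BJ)/def2-SVP and at B3LYP-D3(BJ)/def2-TZVP.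

How often such an estimate holds was counted on some computed cases of the class; for further cases it may hold less often.

B3LYP-D3(BJ)/def2-TZVP puts the reaction energies too high: on the same geometries ωB97M-V/def2-TZVP gives -83.5 kcal/mol for the methoxymethyl member and -92.5 kcal/mol for the methoxy member.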